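Read as drawn, the dipole `COc1ccc([C:3]#[N+:7][CH2-:4])cc1` carries a para-methoxyphenyl ring on C3 and a formally negative methylene end at C4, with the positive N7 between them. Its partner `NC(=O)[CH:8]=[CH2:2]` bears a primary amide group on C8, while C2 is an unsubstituted methylene carbon. In the product `COc1ccc([C:3]2=[N:7][CH2:4][CH2:2][C@@H:8]2C(N)=O)cc1` the bonds C3-C8 and C4-C2 are new bonds, and C8-C2 drops to a single bond. The drawn product contains a five-membered ring with an imine unit, and the amide sits on the stereocentre next to the imine carbon. The calculation describes the amide carbonyl group in the transition state as s-cis to the reacting C8-C2 double bond.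

The forecaster reasoned, probably mistakenly, that the methylene end of the dipole would act as the nucleophilic site, which in such a nitrile ylide is usually the nitrile carbon, C3. It reasoned that the methoxyphenyl group should feed further electron density into the dipole. The amide was thought to polarise the alkene, so that the unsubstituted carbon should be the electrophilic end. From this pairing of a reactive dipole with an activated alkene the forecaster expected a low barrier. For the reaction energy the forecaster argued that two sigma bonds would replace a pi bond of the alkene and the weak third bond of the dipole, and it expected a strongly negative value.

A convention is needed for the energies: the level is ωB97M-V/def2-TZVP//B3LYP-D3(BJ)/def2-SVP in the gas phase and the energies are given in electronic energy, unless something else is named; a barrier is counted from the separated molecules. On those terms the saddle point corresponds to a 0.5 kcal/mol barrier in electronic energy above the separated molecules at ωB97M-V/def2-TZVP//B3LYP-D3(BJ)/def2-SVP in the gas phase. Regarding this height, the blind forecast of 8.0 kcal/mol for the barrier in electronic energy above the separated molecules at ωB97M-V/def2-TZVP//B3LYP-D3(BJ)/def2-SVP in the gas phase lies 7.5 kcal/mol over the calculated value. Ring closure is accompanied by a reaction energy in electronic energy between the separate, relaxed molecules of the two sides at ωB97M-V/def2-TZVP//B3LYP-D3(BJ)/def2-SVP in the gas phase that comes to -78.4 kcal/mol. The blind forecast of -55.0 kcal/mol for the reaction energy in electronic energy between the separate, relaxed molecules of the two sides at ωB97M-V/def2-TZVP//B3LYP-D3(BJ)/def2-SVP in the gas phase lies 23.4 kcal/mol over the calculated value.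

The same geometries were then evaluated with other functionals and basis sets, and the barrier in electronic energy above the separated molecules in the gas phase, always with the saddle point and the minima on both sides as optimised at B3LYP-D3(BJ)/def2-SVP, comes to -3.4 kcal/mol at B3LYP-D3(BJ)/def2-SVP, -4.4 kcal/mol at B3LYP-D3(BJ)/6-31G(d), -4.2 kcal/mol at PBE0-D3(BJ)/def2-SVP, -0.7 kcal/mol at ωB97X-D/def2-SVP and 0.5 kcal/mol at ωB97M-V/def2-TZVP. Against the geometry's own level, set against B3LYP-D3(BJ)/def2-SVP, B3LYP-D3(BJ)/6-31G(d)//B3LYP-D3(BJ)/def2-SVP moves the barrier, counted from the separated molecules, by 0.9 kcal/mol, which counts as about the same, both in electronic energy in the gas phase. Likewise, set against B3LYP-D3(BJ)/def2-SVP, PBE0-D3(BJ)/def2-SVP//B3LYP-D3(BJ)/def2-SVP moves the barrier, counted from the separated molecules, by 0.7 kcal/mol, which counts as about the same, both in electronic energy in the gas phase. For the range-separated functional, set against B3LYP-D3(BJ)/def2-SVP, ωB97X-D/def2-SVP//B3LYP-D3(BJ)/def2-SVP raises the barrier, counted from the separated molecules, by 2.7 kcal/mol, both in electronic energy in the gas phase.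

The medium is the remaining variable. For acetonitrile, going from the gas phase to a conductor-like polarizable continuum model of acetonitrile at B3LYP-D3(BJ)/def2-SVP, in electronic energy, raises the barrier, counted from the separated molecules, by 2.1 kcal/mol, and going from the gas phase to the SMD (solvation model based on density) continuum model of acetonitrile at B3LYP-D3(BJ)/def2-SVP, in electronic energy, raises the barrier, counted from the separated molecules, by 2.4 kcal/mol. For toluene, going from the gas phase to a conductor-like polarizable continuum model of toluene at B3LYP-D3(BJ)/def2-SVP, in electronic energy, raises the barrier, counted from the separated molecules, by 1.1 kcal/mol, and going from the gas phase to the SMD (solvation model based on density) continuum model of toluene at B3LYP-D3(BJ)/def2-SVP, in electronic energy, raises the barrier, counted from the separated molecules, by 1.5 kcal/mol.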